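`C/[N+:9]([CH2-:5])=[CH:1]/[C:6](C)=O.C/[CH:4]=[CH:8]\OC(F)(F)F`

What does swapping the trifluoromethoxy group on C8 for a cyanomethyl group do to the barrier of this cycloaddition?

Look at the groups as drawn before thinking about any energy: `C/[N+:9]([CH2-:5])=[CH:1]/[C:6](C)=O.C/[CH:4]=[CH:8]\OC(F)(F)F>>C[N:9]1[CH2:5][C@@H:4](C)[C@@H:8](OC(F)(F)F)[C@H:1]1[C:6](C)=O`. C1 carries an acetyl group, C5 is a bare methylene end, and N9 between them carries a methyl group. On the alkene, C4 carries a methyl group and C8 carries the trifluoromethoxy group through its oxygen. In the other member the alkene is `C/[CH:4]=[CH:8]\CC#N`, with a cyanomethyl group on C8 and the cyano group one methylene away from that carbon. C1-C8 forms and C5-C4 forms, so the varied group stands on an atom that gains a bond.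

From the structures, the forecaster reasoned that the acetyl group would pull electron density towards C1 and leave C5 the more nucleophilic end. The forecaster thought the methylene would insulate the cyano group, leaving only a mild inductive pull. The forecaster reasoned that the oxygen on C8 would make C4 the electron-rich end of the alkene and C8 the electron-poor one. That polarity was expected to work against the dipole, with the nucleophilic C5 bonding to C4. Some repulsion between that oxygen group and the acetyl group was expected as well. The forecaster concluded that the cyanomethyl alkene would have the lower barrier. A size for the gap was guessed too.

The level is ωB97M-V/def2-TZVP//B3LYP-D3(BJ)/def2-SVP in the gas phase, the energies are given in electronic energy and a barrier is counted from the separated molecules, unless something else is named. On the direction of the effect, the blind forecast that the cyanomethyl member would have the lower barrier holds: the barrier in electronic energy above the separated molecules at ωB97M-V/def2-TZVP//B3LYP-D3(BJ)/def2-SVP in the gas phase for the trifluoromethoxy member, 7.4 kcal/mol, is higher than that for the cyanomethyl member, 3.3 kcal/mol. The blind forecast of 2.0 kcal/mol for the gap by which the cyanomethyl member would lie below the other, both barriers taken in electronic energy above the separated molecules at ωB97M-V/def2-TZVP//B3LYP-D3(BJ)/def2-SVP in the gas phase, came out 2.1 kcal/mol too small. In the calculation, the barrier in electronic energy above the separated molecules at ωB97M-V/def2-TZVP//B3LYP-D3(BJ)/def2-SVP in the gas phase of the trifluoromethoxy member lies 4.1 kcal/mol above that of the cyanomethyl member. The barriers also exist at the level of the geometries: the barrier in electronic energy above the separated molecules at B3LYP-D3(BJ)/def2-SVP in the gas phase for the trifluoromethoxy member, 2.5 kcal/mol, is higher than that for the cyanomethyl member, -1.9 kcal/mol. At the end of the step, the trifluoromethoxy member shows a reaction energy for the trifluoromethoxy member of -56.0 kcal/mol in electronic energy between the separate, relaxed molecules of the two sides at ωB97M-V/def2-TZVP//B3LYP-D3(BJ)/def2-SVP in the gas phase. The cyanomethyl member shows a reaction energy for the cyanomethyl member of -57.0 kcal/mol in electronic energy between the separate, relaxed molecules of the two sides at ωB97M-V/def2-TZVP//B3LYP-D3(BJ)/def2-SVP in the gas phase.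

Now the transition states. By bond order is meant the Wiberg bond order in the IAO basis, at B3LYP-D3(BJ)/def2-SVP. The transition state is early in both members. Begin with C1-C8, the new bond at the atom that carries the varied group. C1-C8 at the transition state of the trifluoromethoxy member, 2.54 Å, is shorter than that bond at the transition state of the cyanomethyl member, 2.66 Å. Then comes the new bond at the methyl-bearing carbon. C5-C4 at the transition state of the cyanomethyl member, 2.09 Å, is shorter than that bond at the transition state of the trifluoromethoxy member, 2.16 Å. Within the trifluoromethoxy member, C1-C8 at the transition state of the trifluoromethoxy member, 2.54 Å, is longer than C5-C4, 2.16 Å. Within the cyanomethyl member, C5-C4 at the transition state of the cyanomethyl member, 2.09 Å, is shorter than C1-C8, 2.66 Å, and at the transition state of the cyanomethyl member, C1-C8 is less advanced than C5-C4. In terms of bond order, the two members are about the same in the share of its change in bond order that C1-C8 has made and the share of its change in bond order that C5-C4 has made, all at the transition state.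

Does the barrier go along with the C1-C8 distance at the transition state?

In this pair the lower barrier in electronic energy above the separated molecules at ωB97M-V/def2-TZVP//B3LYP-D3(BJ)/def2-SVP in the gas phase goes with the longer C1-C8 distance at the transition state.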